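`FC(F)(F)[C:6]([CH:1]=[CH2:3])=[CH2:8].O=C1C=CC(=O)[CH:2]=[C:9]1Br`

Read as drawn, each of the four dienes carries one varied group on C6, and the quinone carries a bromine atom on C9. The trifluoromethyl member has the diene `[CH2:3]=[CH:1][C:6](=[CH2:8])C(F)(F)F`, the fluoro member `[CH2:3]=[CH:1][C:6](=[CH2:8])F`, the methoxy member `[CH2:3]=[CH:1][C:6](=[CH2:8])OC` and the chloro member `[CH2:3]=[CH:1][C:6](=[CH2:8])Cl`; the partner in all four is the quinone `O=C1C=CC(=O)[C:9](Br)=[CH:2]1`. C6 is an inner carbon of the diene, bonded to the methylene carbon C8 and to C1, and C1 in turn is bonded to the methylene carbon C3. On the quinone, C2 bears a hydrogen atom and C9 bears the bromine, and each of these two carbons is joined to a carbonyl carbon of the ring. Neither methylene end of the diene carries a substituent: the varied group stands on C6, one bond from C8 and two bonds from C3.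

All four members share one reaction. For the trifluoromethyl member the whole change is `FC(F)(F)[C:6]([CH:1]=[CH2:3])=[CH2:8].O=C1C=CC(=O)[CH:2]=[C:9]1Br>>O=C1C=CC(=O)[C@H:2]2[CH2:8][C:6](C(F)(F)F)=[CH:1][CH2:3][C@@:9]12Br`. Two bonds form, C3-C9 and C8-C2. C1-C6 rises to a double bond, while C3-C1, C6-C8 and C9-C2 each drop to a single bond. At the transition state the reacting atoms C8, C6, C1, C3, C9 and C2 form a ring of six atoms in every member. C6 forms neither new bond; the varied group stays on it, and in the drawn product it stands on the new double bond between C6 and C1.

What differs between the members is the atom that joins the varied group to C6. In the trifluoromethyl member this is a carbon atom bearing three fluorine atoms. In the methoxy member it is an oxygen atom bearing a methyl group. In the fluoro and chloro members a halogen atom is bonded to C6 directly, and these two form a pair as drawn. The quinone, the bromine on C9 and the two methylene ends are common to the series.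

Two matters stay open at this stage. How high is the barrier in each member? And which other quantity changes from member to member along with it?

For the energies that now come into play, unless something else is named, an energy here is an electronic energy at ωB97M-V/def2-TZVP on geometries from B3LYP-D3(BJ)/def2-SVP in the gas phase, and a barrier is counted from the separated molecules. For the addition of each diene to the quinone, the calculation places the members in rising order of the barrier in electronic energy above the separated molecules at ωB97M-V/def2-TZVP//B3LYP-D3(BJ)/def2-SVP in the gas phase: the methoxy member, 12.8 kcal/mol; the trifluoromethyl member, 13.9 kcal/mol, and the chloro member, 14.3 kcal/mol, about the same; the fluoro member, 15.4 kcal/mol. Across the four dienes the spread comes to a range of 2.6 kcal/mol between the lowest and the highest value of the barrier in electronic energy above the separated molecules at ωB97M-V/def2-TZVP//B3LYP-D3(BJ)/def2-SVP in the gas phase in the series.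

The reaction energy is the quantity to take up next. In the calculation, in rising order of the reaction energy in electronic energy between the separate, relaxed molecules of the two sides at ωB97M-V/def2-TZVP//B3LYP-D3(BJ)/def2-SVP in the gas phase: the trifluoromethyl member, -49.0 kcal/mol; the chloro member, -47.0 kcal/mol, and the methoxy member, -46.9 kcal/mol, about the same; the fluoro member, -45.8 kcal/mol.

A reaction energy compares the two sides alone. The transition state has its own measures, and two of them are the lengths of the bonds that form. How long is C3-C9, which joins the methylene carbon next to C1 to the bromine-bearing carbon? In the optimised structures, in rising order of the length of C3-C9 at the transition state: the trifluoromethyl member, 2.36 Å; the chloro member, 2.41 Å, and the fluoro member, 2.43 Å, about the same; the methoxy member, 2.68 Å. And C8-C2, the bond between the methylene carbon next to C6 and the hydrogen-bearing carbon of the quinone? In rising order of the length of C8-C2 at the transition state: the methoxy member, 1.95 Å; the fluoro member, 2.06 Å, and the chloro member, 2.08 Å, about the same; the trifluoromethyl member, 2.13 Å.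

A length is one measure of a forming bond, and a bond order is another. The bond orders are of Wiberg's kind, in the IAO basis, at B3LYP-D3(BJ)/def2-SVP. How much of its change in bond order has each new bond made at the transition state? For C3-C9, in rising order of the share of its change in bond order that C3-C9 has made at the transition state: the methoxy member, 16%; the chloro member, 26%, and the fluoro member, 26%, and the trifluoromethyl member, 28%, about the same. For C8-C2, in rising order of the share of its change in bond order that C8-C2 has made at the transition state: the trifluoromethyl member, 42%, and the chloro member, 46%, and the fluoro member, 47%, about the same; the methoxy member, 53%.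

Within a single member, which of the two new bonds has come further? C8-C2 is further along than C3-C9 at the transition state of the methoxy member, and C8-C2 is further along than C3-C9 at the transition state of the fluoro member. With chlorine on C6, at the transition state of the chloro member, C3-C9 is less advanced than C8-C2.

One question remains: where does the saddle point lie along the path? In the calculation, the transition state is early in all four members.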